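`CCC(=O)[C:9]1=[CH:1][C@@H:5](c2ccccc2)[N:8]=[N:3][CH2:7]1`

How high is the barrier to losing dinitrogen from this ring, and what happens to it when the group on C9 is changed?

Let's begin with the drawings. The propanoyl member is `CCC(=O)[C:9]1=[CH:1][C@@H:5](c2ccccc2)[N:8]=[N:3][CH2:7]1`, and the methoxycarbonyloxy member is `COC(=O)O[C:9]1=[CH:1][C@H:5](c2ccccc2)[N:8]=[N:3][CH2:7]1`. Each molecule is a six-membered ring. N3 and N8 are joined by a double bond, C5 carries a phenyl group and is bonded to N8, and the methylene C7 is bonded to N3. C1 is double-bonded to C9, and C9 is bonded to C7. In the propanoyl member, a carbonyl carbon is attached directly to C9. In the other member, an oxygen is attached to C9, and that oxygen carries the carbonate group.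

In the reaction, C5-N8 and C7-N3 break. C5-C1 rises to a double bond, C9-C7 rises to a double bond, N3-N8 rises to a triple bond, and C1-C9 drops to a single bond. So the varied group sits on an atom whose two ring bonds change order, right next to C7, an atom that gives up its bond to nitrogen.

The forecaster reasoned that the propanoyl carbonyl would extend its conjugation into the forming diene. The forecaster thought that the oxygen on C9 in the other member would have its lone pair tied up by the carbonate carbonyl. It reasoned that this oxygen would gain little from the forming diene. The forecaster concluded that the propanoyl member would have the lower barrier, and it guessed a figure for the gap.

The level is ωB97M-V/def2-TZVP//B3LYP-D3(BJ)/def2-SVP in the gas phase and the energies are given in electronic energy, unless something else is named; a barrier is counted from the reactant at its lowest located minimum. On the order of the two barriers, the blind forecast that the propanoyl member would have the lower barrier holds: the barrier in electronic energy above the reactant at its lowest located minimum at ωB97M-V/def2-TZVP//B3LYP-D3(BJ)/def2-SVP in the gas phase for the methoxycarbonyloxy member, 11.7 kcal/mol, is higher than that for the propanoyl member, 8.7 kcal/mol. The blind forecast of 1.5 kcal/mol for the gap by which the propanoyl member would lie below the other, both barriers taken in electronic energy above the reactant at its lowest located minimum at ωB97M-V/def2-TZVP//B3LYP-D3(BJ)/def2-SVP in the gas phase, came out 1.5 kcal/mol too small, which counts as a hit. In the calculation, the barrier in electronic energy above the reactant at its lowest located minimum at ωB97M-V/def2-TZVP//B3LYP-D3(BJ)/def2-SVP in the gas phase of the propanoyl member lies 3.0 kcal/mol below that of the methoxycarbonyloxy member.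

Now let's look inside each transition state, with one convention in place: the bond orders are of Wiberg's kind, in the IAO basis and the charges are IAO charges, at B3LYP-D3(BJ)/def2-SVP. The transition state is early in both members. Start at the neighbour of C9: how far has C7-N3 come in each member? The share of its change in bond order that C7-N3 has made at the transition state of the methoxycarbonyloxy member, 27%, is larger than that at the transition state of the propanoyl member, 20%. What does C7 itself carry? The charge on C7 at the transition state of the methoxycarbonyloxy member, -0.22 e, is more negative than that at the transition state of the propanoyl member, -0.19 e. Then turn to the other end of the ring and to the nitrogens. The two members are about the same in the share of its change in bond order that C5-N8 has made, the charge on C5, the charge on N3 and the charge on N8, all at the transition state.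

Where does the step end? The reaction energy in electronic energy between the separate, relaxed molecules of the two sides at ωB97M-V/def2-TZVP//B3LYP-D3(BJ)/def2-SVP in the gas phase for the propanoyl member, -36.8 kcal/mol, is higher than that for the methoxycarbonyloxy member, -38.9 kcal/mol. Finally, set beside all this the barriers from the method that made the geometries: the barrier in electronic energy above the reactant at its lowest located minimum at B3LYP-D3(BJ)/def2-SVP in the gas phase for the methoxycarbonyloxy member, 8.6 kcal/mol, is higher than that for the propanoyl member, 5.2 kcal/mol.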